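On seeing `C=[CH:9][CH:2](O)[C:6](=[O:1])[NH:5]C` beside `O[CH:2]=[C:6]=[O:1]` and `C=[CH:9][NH:5]C`, the forecaster thought of a fragmentation in which four atoms exchange partners in one act. The drawn structures give the bookkeeping. In the reactant C2 carries the hydroxyl group and is bonded both to the vinyl carbon C9 and to the amide carbon C6, and C6 is bonded to O1 and to N5, which bears a methyl group. In the products N5 is bonded to C9. The bond N5-C9 forms, while C2-C9 breaks and N5-C6 breaks. The reacting atoms C9, C2, C6 and N5 make up a ring of four atoms at the saddle point, and C2-C6 rises to a double bond in the ketene product.

The forecaster reasoned that the amide bond is strengthened by delocalisation of the nitrogen lone pair into the carbonyl group, and that this stabilisation would be lost at the saddle point. It reasoned further that a ring of four atoms would give poor orbital alignment for a shift of nitrogen. The nitrogen was expected to reach C9 only with difficulty while still held to C6. The forecaster judged the ketene to be a high-energy product, and it expected the hydroxyl and methylamino groups to give back only some of the cost. From all this the barrier was expected to be high. The forecaster argued that a costly reaction should have a late transition state, with both breaking bonds expected to be stretched considerably. Of these two, C2-C9 was expected to be the longer. The forecaster thought that the polar N5-C6 bond would be helped by the developing ketene character, and that it should therefore be stretched somewhat less.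

The geometry comes first. The calculation gives lengths of 1.69 Å for N5-C9 and 1.95 Å for C2-C9 and 1.54 Å for N5-C6 at the transition state. For the electronic side a convention is needed: by bond order is meant the Wiberg bond order in the IAO basis, by charge the IAO charge, at B3LYP-D3(BJ)/def2-SVP on the data set's geometries. The calculation then gives an N5-C9 bond order of 0.66 at the transition state, and for the two breaking bonds the bond order of C2-C9 at the transition state, 0.51, is smaller than that of N5-C6, 0.80. The two bonds of the nascent ketene unit show a C2-C6 bond order of 1.12 at the transition state and a C6-O1 bond order of 1.83. On the share of its change that each bond has made: N5-C9 stands at 58% of its change in bond order, C2-C9 stands at 49% of its change in bond order, and N5-C6 stands at 35% of its change in bond order. As an average, the three forming and breaking bonds have made 47% of their change in bond order on average, and the calculation assigns a synchronicity of 0.87 at the transition state. The charges within the ring of four atoms include C6 with a charge of 0.41 e at the transition state and N5 with a charge of -0.20 e.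

The question of height remains, and here energies are given in electronic energy at B3LYP-D3/TZVP in the gas phase, unless something else is named, and a barrier is counted from the reactant as the data set optimised it on its own. The energies are the RGD1 data set's own, at B3LYP-D3/TZVP; the set assigned the saddle point to this reaction with a trained classifier and reports no path followed from it at a DFT level; bond orders and charges are ours, at B3LYP-D3(BJ)/def2-SVP on the data set's geometries. For the fragmentation the calculation gives a 98.0 kcal/mol barrier in electronic energy at B3LYP-D3/TZVP in the gas phase (above the reactant as the data set optimised it on its own). The two sides are set apart by a reaction energy of 54.7 kcal/mol in electronic energy at B3LYP-D3/TZVP in the gas phase (between the molecules of the two sides, each as the data set optimised it on its own). For the recombination of ketene and enamine the calculation gives a reverse barrier of 43.4 kcal/mol in electronic energy at B3LYP-D3/TZVP in the gas phase (above the separate products, each as the data set optimised it on its own).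

The guesses can now be taken one at a time. On the height: the blind forecast of 72.0 kcal/mol for the barrier in electronic energy at B3LYP-D3/TZVP in the gas phase (above the reactant as the data set optimised it on its own) came out 26.0 kcal/mol too low. On the place of the saddle point between the two sides: the blind forecast that the transition state would be late does not hold: this is a central transition state. On the carbon-carbon bond of the ring: the blind forecast of 2.15 Å for C2-C9 at the transition state came out 0.20 Å too long. On the amide bond: the forecast of 1.95 Å for N5-C6 came out 0.41 Å too long.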